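On seeing `N[CH:4]=[O:1]` beside `C#[C:9][CH:6]([NH2:7])C=C`, the forecaster pictured a joint hand-over of an alkynyl carbon and a hydrogen atom within a ring of six reacting atoms. The drawn structures give the bookkeeping. In the reactants C9 is bonded to C6, and H7 sits on N7. In the products, `[H]/[N:7]=[CH:6]/C=C` and `C#[C:9][CH:4](N)[OH:1]`, C9 is bonded to C4, and the former H7 sits on O1. Between the two pictures C4-C9 forms and O1-H7 forms, while C9-C6 breaks and H7-N7 breaks. C6-N7 rises to a double bond, and C4-O1 drops to a single bond.

The forecaster reasoned that the migrating carbon would have to bridge C6 and C4 with a single orbital lobe. It reasoned that no allyl-type shift of pi electrons would help, so the carbon-carbon exchange should be costly. The forecaster judged the amide carbonyl group to be a poor electrophile, because the amide nitrogen would donate into it. The forecaster thought the hydrogen on N7 only weakly acidic, so no strong proton push was expected to help. A compact transition state was expected to take a little off the cost. From these points the forecaster concluded that the barrier should be high.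

On the hydrogen position, the forecaster argued that the breaking of C9-C6 would build iminium character at N7. It reasoned that the attack of C9 on C4 would build alkoxide character at O1, so proton transfer should become increasingly favourable. The forecaster assumed that the products would lie above the reactants in energy, so the transition state should look like the product side. H7 was therefore expected to be largely transferred to O1, with a stretched contact to N7 and a short one to O1. The forecaster concluded that the transition state would be late.

The saddle point and the energies are the RGD1 data set's: electronic energies at B3LYP-D3/TZVP in the gas phase, each side as the set optimised it, each molecule on its own. The set assigned the saddle point to this reaction with a trained classifier and reports no path followed from it at a DFT level. Bond orders (Wiberg, IAO basis) and IAO charges are ours, at B3LYP-D3(BJ)/def2-SVP on the set's geometries.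

The geometry of the six-membered ring comes before the energies. For the two carbon-carbon contacts the optimised saddle point has a C4-C9 distance of 1.91 Å at the transition state and a C9-C6 distance of 2.28 Å. The hydrogen is then located by its two contacts. Toward oxygen the structure shows an O1-H7 distance of 1.52 Å; the forecast of 1.10 Å for O1-H7 was 0.42 Å too short. Toward nitrogen it shows an H7-N7 distance of 1.07 Å. The forecast of 1.45 Å for H7-N7 was 0.38 Å too long.

The bond orders describe the same picture in another measure. Among the two forming bonds, the bond order of C4-C9 at the transition state, 0.55, is larger than that of O1-H7, 0.19. Among the two breaking bonds, the bond order of C9-C6 at the transition state, 0.26, is smaller than that of H7-N7, 0.70. The two bonds that only change their order stand at a bond order of 1.49 for C6-N7 at the transition state and a bond order of 1.37 for C4-O1. Each bond order can be set against its values in the reactants and the products, which gives a share of change. For the carbon skeleton, C9-C6 stands at 75% of its change in bond order at the transition state, and C4-C9 stands at 54% of its change in bond order. For the hydrogen, H7-N7 stands at 24% of its change in bond order, and O1-H7 stands at 22% of its change in bond order. Carbon and hydrogen contacts can be set against each other in pairs: at the transition state, C9-C6 is further along than H7-N7, and C4-C9 is further along than O1-H7 at the transition state. The spread among the four shares is summarised by a synchronicity of 0.69 at the transition state. As to the whole set, on average the four forming and breaking bonds stand at 44% of their change in bond order at the transition state. Regarding the position of the saddle point between the two sides, the blind forecast that the transition state would be late does not hold: this is a central transition state.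

The energies remain. Between reactants and products the calculation finds a reaction energy that comes to 20.2 kcal/mol. For the back reaction there is a 34.6 kcal/mol reverse barrier above the separate products. In the forward direction the saddle point stands as a 54.7 kcal/mol barrier above the separate reactants; the blind forecast of 58.0 kcal/mol for the barrier was 3.3 kcal/mol too high. A second calculation, at the more reliable ωB97M-V/def2-TZVP//B3LYP-D3(BJ)/def2-SVP and with each molecule at its lowest located minimum, gives this step a forward barrier of 62.1 kcal/mol.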